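Start with the groups that sit on the reacting atoms in `C=C[C:4]#[N+:2][O-:5].C/[CH:3]=[N:7]/c1ccccc1>>C=C[C:4]1=[N:2][O:5][C@@H:3](C)[N:7]1c1ccccc1`. The step drawn here, read from left to right, is a 1,3-dipolar cycloaddition of a nitrile oxide to an imine. What sits on the nitrile oxide? Its carbon, C4, bears a vinyl group and is joined by a triple bond to N2, and N2 carries O5. N2 has the formal positive charge, O5 the formal negative charge. The vinyl group stands unchanged on both sides of the arrow: its carbon-carbon double bond takes no part in the change. And the imine? C3 bears a methyl group and a hydrogen, N7 bears a phenyl ring, and a double bond joins C3 to N7. You will see the methyl group and the phenyl ring drawn on opposite sides of that double bond. So which atoms meet? Read the labels across the arrow: C4 of the nitrile oxide pairs with N7 of the imine, and O5 pairs with C3. Two bonds form, C4-N7 and O5-C3, and nothing leaves either molecule. What happens to the multiple bonds? C4-N2 drops from a triple to a double bond, and N7-C3 drops to a single bond. What is new in the product? You get a five-membered ring of C4, N2, O5, C3 and N7, with no formal charge left on N2 or O5. C4 still has its vinyl group, N7 has its phenyl ring and three single bonds, and C3, with its hydrogen and methyl group, is now a stereocentre, drawn with one configuration. Geometries from B3LYP-D3(BJ)/def2-SVP; on them electronic energies in the gas phase, barriers from the separated molecules. Between B3LYP-D3(BJ)/def2-SVP and ωB97M-V/def2-TZVP this step's barrier moves by +4.0 kcal/mol: from 3.9 kcal/mol to 7.9 kcal/mol. Over 66 steps of the class, computed alike, that change has a median of +4.3 kcal/mol; its middle eight tenths run from +3.4 kcal/mol to +5.4 kcal/mol: this step lies inside that span. In eight of ten or more of these steps the class's median, added to the barrier at B3LYP-D3(BJ)/def2-SVP, gave the barrier at ωB97M-V/def2-TZVP to within 1.1 kcal/mol: on a next step of the class computed alike allow for that much. For this step too the sum came within the allowance: 8.2 kcal/mol, 0.3 kcal/mol from its barrier at ωB97M-V/def2-TZVP; without the median added the miss is 4.0 kcal/mol; this step is itself among the 66 steps counted.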